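Which bonds have to be made and broken, between which labelled atoms, in the step `FC(F)(F)c1cccc(/[N:7]=[CH:8]/[CH:5]=[N+:1]=[N-:6])c1>>FC(F)(F)c1cccc(-[n:7]2[n:6][n:1][cH:5][cH:8]2)c1`?

The step drawn here, read from left to right, is a ring closure of an alpha-diazoimine to a 1,2,3-triazole.

One bond has to be made: N7-N6, a new bond between the imine nitrogen and the terminal nitrogen of the diazo group. No pair of bonded atoms comes apart. The other changes lie in where the double bonds are drawn. N7-C8 is a double bond on the left and drops to a single bond on the right. C8-C5 is a single bond on the left and rises to a double bond on the right. The double bond from the diazo carbon to its inner nitrogen is drawn single on the right.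

The left side is one open-chain molecule: an imine whose carbon C8 is joined to C5, the carbon of the diazo group, with a positive formal charge on N1 and a negative formal charge on N6. N6 is bonded to N1 alone there, and N7 stands at the other end of the chain. The right side is also one molecule, a triazole, which is a neutral five-membered ring. Both formal charges are gone on that side, and N6 now holds N7 as well as N1.

N7 carries a phenyl ring with a trifluoromethyl group meta to the nitrogen. C8 and C5 carry one hydrogen each, and N1 and N6 carry no substituent.

The level is B3LYP-D3(BJ)/def2-SVP in the gas phase, for geometries and harmonic frequencies too; in this class one molecule becomes another; both reaction energies are differences between the reactant and the product, each at its lowest located minimum, product side less reactant side; free energies are for ideal gases at 298.15 K, each species at 1 atm. This step has an electronic reaction energy of -17.1 kcal/mol; in free energy it stands at -13.7 kcal/mol: a correction of +3.4 kcal/mol. By itself the entropy term is +2.0 kcal/mol: no molecule is gained or lost, so little free motion is traded for vibration or back; beside the entropy term stands +1.4 kcal/mol of zero-point energy and thermal enthalpy. Whatever the class, over 14,077 computed steps in which one molecule becomes another, the largest with 26 non-hydrogen atoms, the corrections have their median at 0.0 kcal/mol; -1.7 kcal/mol to +2.8 kcal/mol holds four in five; without a class to go by, the estimate is the electronic reaction energy itself, give or take 2.8 kcal/mol. For the 92 steps counted in this class alone the correction has a median of +3.1 kcal/mol and spans +2.3 kcal/mol to +3.7 kcal/mol in four cases of five; the step told here stands inside that range. To estimate the reaction energy in free energy of a further step of this class, add 3.1 kcal/mol to its electronic reaction energy and allow 0.8 kcal/mol, that range's farthest reach from its median; the two margins come from how far the corrections scatter; the error of the level itself is in neither. Here the rule by the count of molecules leaves -17.1 kcal/mol as it stands, and the calculation gives -13.7 kcal/mol: a gap of 3.4 kcal/mol, outside that rule's margin of 2.8 kcal/mol. With the class known, -17.1 kcal/mol plus 3.1 kcal/mol comes to -14.0 kcal/mol, which leaves 0.3 kcal/mol to the computed -13.7 kcal/mol, inside the class's margin of 0.8 kcal/mol; on this step the class's rule is the closer of the two.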